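`[CH:8]#[N+:5][CH2-:2].C/[CH:4]=[N:3]/c1ccc([N+](=O)[O-])cc1`

Let us start with what has to be made and broken: C8-C4 forms, C2-N3 forms, and the drawing marks no bond as breaking. Here is the reaction on the board, with the reacting atoms labelled: `[CH:8]#[N+:5][CH2-:2].C/[CH:4]=[N:3]/c1ccc([N+](=O)[O-])cc1>>C[C@@H:4]1[CH:8]=[N:5][CH2:2][N:3]1c1ccc([N+](=O)[O-])cc1`. As drawn, from left to right, this step is a 1,3-dipolar cycloaddition of a nitrile ylide to an imine.

Let us take the left-hand molecule to begin with. It is a chain of three heavy atoms, with C8 at one end, N5 in the middle and C2 at the other end. C8 carries one hydrogen and a triple bond to N5. N5 bears the formal plus charge, and C2, a methylene end, bears the formal minus charge. The second molecule has a double bond between C4 and N3. C4 carries a methyl group and a hydrogen, and N3 carries a benzene ring with a nitro group para to N3. Each of the two new bonds joins an end of the chain to an end of the imine double bond. On the right of the arrow, C4-N3 drops to a single bond and C8-N5 drops to a double bond. The product as drawn holds a five-membered ring.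

Now we walk along the path from the left-hand side of the arrow, and we fix our terms at this point: energies are given in electronic energy at B3LYP-D3(BJ)/def2-SVP in the gas phase, unless something else is named, and a barrier is counted from the complex of the two partners. For the bonds, by bond order is meant the Wiberg bond order in the IAO basis.

Where on the way does the transition state lie? The transition state comes at 32% of the stretch of the path in which the bonds change. Let us look there at C8 and C4, and at C2 and N3. 32% into the stretch of the path in which the bonds change, the electronic energy at B3LYP-D3(BJ)/def2-SVP in the gas phase stands at 7.7 kcal/mol above the complex of the two partners; C8-C4 is 2.11 Å long (bond order 0.38), C2-N3 is 2.60 Å long (0.15). How high is that climb? The calculation finds a barrier of 7.7 kcal/mol in electronic energy above the complex of the two partners at B3LYP-D3(BJ)/def2-SVP in the gas phase. Right beside it stands a barrier of 9.5 kcal/mol in electronic energy above the complex of the two partners at ωB97M-V/def2-TZVP//B3LYP-D3(BJ)/def2-SVP in the gas phase.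

Which of the two new bonds has come further at the transition state? At the transition state, C2-N3 is less advanced than C8-C4. And how far have the bond changes come there overall? Judged by how far the bond changes have come at the transition state, 27% on average (under 40% early, over 60% late), the transition state is early; the per cent of the stretch says where it lies on the way, which is another measure.

Do the two new bonds change together or one after the other? Along the path C8-C4 changes before C2-N3. Where along the stretch does each new bond reach its halfway mark? C8-C4 is half changed at 38% of the stretch of the path in which the bonds change, and C2-N3 is half changed at 66% of that stretch. As for the profile, the path runs in one stage.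

Then we return to C8 and C4, and to C2 and N3. 100% into the stretch of the path in which the bonds change, the electronic energy at B3LYP-D3(BJ)/def2-SVP in the gas phase stands at 40.9 kcal/mol below the complex of the two partners; C8-C4 is 1.52 Å long (bond order 0.98), C2-N3 is 1.64 Å long (0.88). At 100% of that stretch the path is not yet at its end: the energy there lies 18.0 kcal/mol above the minimum at the product end of the path. Over the whole path the calculation gives a -58.9 kcal/mol reaction energy in electronic energy between the minima at the two ends of the path at B3LYP-D3(BJ)/def2-SVP in the gas phase.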